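`C[C@@H:1]1[CH2:6][C:8](c2cccnc2)=[N:9]1`

Let us start at the board with the small ring on the left. The reactant holds a ring of four atoms, three carbons and one nitrogen, and a pyridine ring sits on it as a substituent. We go round the small ring by its labels. C1 carries a methyl group and one hydrogen, and it is a stereocentre as drawn. C6 is a bare methylene between C1 and C8. C8 carries the pyridine ring, joined through the carbon meta to the ring nitrogen. N9 is double-bonded to C8 and singly bonded to C1. The methyl group therefore stands on a ring carbon next to nitrogen, and the pyridine ring stands on the carbon between C6 and N9.

Here is the step as we write it: `C[C@@H:1]1[CH2:6][C:8](c2cccnc2)=[N:9]1>>C/[CH:1]=[N:9]/[C:8](c1cccnc1)=[CH2:6]`. As drawn, from left to right, this step is a four-electron ring opening of a 1-azetine.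

We read the two sides against each other and list the changes. C6-C1 breaks. C6-C8 rises to a double bond. N9-C1 rises to a double bond. C8-N9 drops to a single bond. The methyl group stays on C1 and the pyridine ring stays on C8. The small ring is gone on the right, where we have an open chain. C6 is now a methylene end.

What we want now is a walk along this path. For the energies, unless something else is named, an energy here is an electronic energy at B3LYP-D3(BJ)/def2-SVP in the gas phase, and a barrier is counted from the minimum at the reactant end of the path. For the bonds, bond orders are Wiberg bond orders in the IAO basis.

Does the path run in one stage or in more? The path runs in one stage. Where does the transition state lie? The transition state comes at 38% of the stretch of the path in which the bonds change, and judged by how far the bond changes have come, the transition state is central. How much of C6-C1 is left at that point? At 38% of the stretch of the path in which the bonds change the electronic energy at B3LYP-D3(BJ)/def2-SVP in the gas phase is 32.1 kcal/mol above the minimum at the reactant end of the path, with C6-C1 at 2.12 Å (bond order 0.57). How high is the climb? The calculation gives a barrier of 32.1 kcal/mol in electronic energy above the minimum at the reactant end of the path at B3LYP-D3(BJ)/def2-SVP in the gas phase, with a barrier of 34.9 kcal/mol in electronic energy above the minimum at the reactant end of the path at ωB97M-V/def2-TZVP//B3LYP-D3(BJ)/def2-SVP in the gas phase beside it.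

At what place on the stretch does the breaking bond C6-C1 pass the midpoint of its change? C6-C1 reaches half of its change at 41% of the stretch of the path in which the bonds change.

Next we look again at C6-C1: at 97% of the stretch of the path in which the bonds change the electronic energy at B3LYP-D3(BJ)/def2-SVP in the gas phase is 11.7 kcal/mol above the minimum at the reactant end of the path, with C6-C1 at 2.60 Å (bond order 0.11).

At 97% of that stretch the path is not yet at its end: the energy there lies 16.5 kcal/mol above the minimum at the product end of the path. For the whole step we have a reaction energy in electronic energy between the minima at the two ends of the path at B3LYP-D3(BJ)/def2-SVP in the gas phase that comes to -4.8 kcal/mol.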